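Look at the reaction as drawn, `FC(F)(F)[C:7]([CH:4]=[CH2:8])=[CH2:1].CCC(=O)/[CH:6]=[CH:3]\C>>CCC(=O)[C@@H:6]1[CH2:1][C:7](C(F)(F)F)=[CH:4][CH2:8][C@@H:3]1C`, and start with what sits on the reacting atoms. What does the first molecule carry? The trifluoromethyl group stands on C7, which is bonded to the methylene end C1 and to C4; C8 is the other methylene end. And the second molecule? C6 bears the propanoyl group and C3 bears a methyl group.

Now read across the arrow. Two new bonds form, C8-C3 and C1-C6, and a ring of six carbons closes. C7-C1 drops to a single bond, C8-C4 drops to a single bond, C3-C6 drops to a single bond, and C4-C7 rises to a double bond. As drawn, from left to right, this step is a Diels-Alder reaction.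

The saddle point and the minima on both sides were optimised at B3LYP-D3(BJ)/def2-SVP. At that saddle point the reacting atoms form a ring of six atoms, and the shape is exo, with the carbonyl group on C6 s-cis. Every other level you meet today is a single point on those same geometries. Two questions are open. What does each single point do to the barrier? And how high is that barrier at each level?

For everything that comes, here is the setting, unless another is named: electronic energy, B3LYP-D3(BJ)/def2-SVP, the gas phase, with a barrier measured from the separated molecules.

Take the shifts, then, beginning with the first single point: from B3LYP-D3(BJ)/def2-SVP to B3LYP-D3(BJ)/def2-TZVP//B3LYP-D3(BJ)/def2-SVP the barrier, counted from the separated molecules, rises by 3.2 kcal/mol; both barriers are in electronic energy in the gas phase. Now the second: from B3LYP-D3(BJ)/def2-SVP to M06-2X/6-31G(d)//B3LYP-D3(BJ)/def2-SVP the barrier, counted from the separated molecules, rises by 2.6 kcal/mol; both barriers are in electronic energy in the gas phase. And the third: from B3LYP-D3(BJ)/def2-SVP to M06-2X/6-311+G(d,p)//B3LYP-D3(BJ)/def2-SVP the barrier, counted from the separated molecules, rises by 3.6 kcal/mol; both barriers are in electronic energy in the gas phase.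

What are the barriers themselves? Your starting number from the optimisation is a barrier that comes to 11.2 kcal/mol in electronic energy above the separated molecules at B3LYP-D3(BJ)/def2-SVP in the gas phase. The first single point yields a barrier that comes to 14.4 kcal/mol in electronic energy above the separated molecules at B3LYP-D3(BJ)/def2-TZVP//B3LYP-D3(BJ)/def2-SVP in the gas phase. From the second you get a barrier that comes to 13.8 kcal/mol in electronic energy above the separated molecules at M06-2X/6-31G(d)//B3LYP-D3(BJ)/def2-SVP in the gas phase. The third brings a barrier that comes to 14.8 kcal/mol in electronic energy above the separated molecules at M06-2X/6-311+G(d,p)//B3LYP-D3(BJ)/def2-SVP in the gas phase.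

And the two ends of the reaction, what do they give you? On the optimised minima, the calculation finds a -47.0 kcal/mol reaction energy in electronic energy between the separate, relaxed molecules of the two sides at B3LYP-D3(BJ)/def2-SVP in the gas phase. The first single point on them yields a -39.6 kcal/mol reaction energy in electronic energy between the separate, relaxed molecules of the two sides at B3LYP-D3(BJ)/def2-TZVP//B3LYP-D3(BJ)/def2-SVP in the gas phase. From the second you read a -52.2 kcal/mol reaction energy in electronic energy between the separate, relaxed molecules of the two sides at M06-2X/6-31G(d)//B3LYP-D3(BJ)/def2-SVP in the gas phase. The third brings a -48.7 kcal/mol reaction energy in electronic energy between the separate, relaxed molecules of the two sides at M06-2X/6-311+G(d,p)//B3LYP-D3(BJ)/def2-SVP in the gas phase.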